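Student: What happens, bond by bond, when the amidine `[H]/N=[C:2](/C)[NH2:9]` and the amide `C[C:1](N)=[O:7]` exchange partners to give `[H]/N=C(/C)OC(C)(N)N`?

Tutor: Start with what the drawings show. In the amidine, C2 carries a methyl group, an imine nitrogen with its hydrogen, and the amino nitrogen N9. In the amide, C1 carries a methyl group, an amino group of its own, and the doubly bonded oxygen O7. In the product, C1 has four single bonds: to its methyl group, to its old amino group, to N9 and to O7. C2 keeps its methyl group and its imine nitrogen and is now joined to O7. So C1-N9 forms, O7-C2 forms, C2-N9 breaks, and C1-O7 drops to a single bond. The reacting atoms C1, N9, C2 and O7 make up a ring of four atoms at the transition state.

Before any number, here is what a forecaster who saw only the structures made of this. The forecaster reasoned that both partners are stabilised by conjugation and that the exchange would destroy that of the amide. It reasoned that the carbonyl carbon of an amide should be a poor electrophile, and that no catalyst or proton relay would help. A four-membered cyclic transition state with charge separation should therefore be costly, and the forecaster guessed a barrier on those grounds. On the sequence, the forecaster expected the lone pair of N9 to engage C1 at the outset and to push electron density onto O7. Only then, it thought, would O7 attack C2, and C2-N9 was expected to loosen at the end. The forecaster judged the product to be less stable than the reactants and thought that the tetrahedral carbon should already be built at the top, so the transition state should be late. The forecaster concluded that so uneven a sequence would make the path run in two stages through its one transition state.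

Now to the calculation, with two conventions set down beforehand. For the energies, barriers are counted from the complex of the two partners; unless something else is named they are given in electronic energy, in the gas phase, at B3LYP-D3(BJ)/def2-SVP. For the bonds, by bond order is meant the Wiberg bond order in the IAO basis, by charge the IAO charge.

Look at the start of the stretch and ask where the four ring atoms stand: 1% into the stretch of the path in which the bonds change, the electronic energy at B3LYP-D3(BJ)/def2-SVP in the gas phase stands at 23.5 kcal/mol above the complex of the two partners; C1-N9 is 2.24 Å long (bond order 0.09), O7-C2 is 2.43 Å long (0.01), C2-N9 is 1.41 Å long (1.09).

Next, move to the top of the profile and read the same three bonds again: 50% into that stretch the energy stands at 63.3 kcal/mol; C1-N9 is 1.56 Å long (bond order 0.80), O7-C2 is 1.87 Å long (0.39), C2-N9 is 1.69 Å long (0.65).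

The height of that point is the barrier. The path's own level yields a barrier in electronic energy above the complex of the two partners at B3LYP-D3(BJ)/def2-SVP in the gas phase that comes to 63.3 kcal/mol. A second level on the same geometries returns a barrier in electronic energy above the complex of the two partners at ωB97M-V/def2-TZVP//B3LYP-D3(BJ)/def2-SVP in the gas phase that comes to 61.1 kcal/mol. As to the height, the blind forecast of 45.0 kcal/mol for the barrier in electronic energy above the complex of the two partners at B3LYP-D3(BJ)/def2-SVP in the gas phase was 18.3 kcal/mol too low.

Where on the path does the top lie? The blind forecast that the transition state would be late does not hold: judged by how far the bond changes have come, the transition state is central.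

Do the two new bonds of the ring close side by side? In the computed path, along the path O7-C2 lags behind C1-N9.

What of the new bond to nitrogen and the old one? Here the blind forecast that C1-N9 would change before C2-N9 along the path has the numbers leaning in its favour: they put C1-N9 ahead, though not by enough on every measure for a firm call.

That leaves the shape of the profile: the forecast that the path would run in two stages does not hold: the path has a single stage.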